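Start with the groups on and next to the reacting atoms, all in one drawing: `CCC(=O)[C:9]([N:6](C)[CH2:3][CH:4]=[CH2:1])=[CH2:2]>>CCC(=O)/[C:9](=[N:6]\C)[CH2:2][CH2:1][CH:4]=[CH2:3]`. As drawn, from left to right, this step is a Claisen-type [3,3]-sigmatropic rearrangement of an allyl vinyl or allyl aryl ether, sulfide or amine.

The reactant is an open chain with a tertiary amine at its centre. N6 carries three carbons: a methyl group, the methylene C3 of an allyl group, and C9. C9 is a vinyl carbon: it holds N6, the terminal methylene C2 through a double bond, and the carbonyl carbon of a propanoyl group, which puts a ketone directly on C9. The allyl group runs from C3 to C4, which bears one hydrogen, and ends in the terminal methylene C1, double-bonded to C4. The methyl group on N6 and the ethyl group of the ketone stand outside the six reacting atoms. Read along the chain, the reacting atoms are C2, C9, N6, C3, C4 and C1, with N6 and C3 linking the two carbon-carbon double bonds.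

C2-C1 forms, joining the two terminal methylenes. N6-C3 breaks. C9-N6 rises to a double bond. C3-C4 rises to a double bond. C2-C9 drops to a single bond. C4-C1 drops to a single bond. At the saddle point, the six reacting atoms form a ring in the shape of a chair. What is new in the product is an imine at C9, with the methyl group on N6, and a butenyl chain on C9 that ends in a terminal vinyl group made of C4 and C3; the ketone stays on C9.

Both barriers are electronic energies in the gas phase, counted from the reactant at its lowest located minimum, on geometries from B3LYP-D3(BJ)/def2-SVP. +3.4 kcal/mol: by so much this step's barrier moves from B3LYP-D3(BJ)/def2-SVP, 36.1 kcal/mol, to ωB97M-V/def2-TZVP, 39.5 kcal/mol. Eight of ten of the 2,091 steps of its class computed alike show a move between +4.8 kcal/mol and +7.6 kcal/mol, with a median of +6.1 kcal/mol: this step lies under the lower end of that span. For a next step of this class computed alike: add the class's median to the barrier at B3LYP-D3(BJ)/def2-SVP and allow for 1.5 kcal/mol: so near the sum came to the barrier at ωB97M-V/def2-TZVP in eight of ten or more of these steps. On this step itself 36.1 kcal/mol with the median added gives 42.2 kcal/mol, 2.7 kcal/mol from the 39.5 kcal/mol at ωB97M-V/def2-TZVP: outside that allowance.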